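In `COC[C:6]([O:4][CH2:2][CH:1]=[CH2:5])=[S:3]`, C6 carries a methoxymethyl group, a double bond to S3 and a single bond to O4. O4 holds an allyl group by its methylene carbon C2, and C1 links C2 to the terminal alkene carbon C5. The product as drawn is `COC[C:6](=[O:4])[S:3][CH2:5][CH:1]=[CH2:2]`. As drawn, from left to right, this step is a concerted [3,3] rearrangement of an O-allylic thiono compound to the S-allylic thiolo compound. The atoms S3, C6, O4, C2, C1 and C5 make up a chain in the reactant, with S3 and C5 at its two ends. S3-C5 forms, and O4-C2 breaks. C6-O4 rises to a double bond, while S3-C6 drops to a single bond. Within the three-carbon unit, C2-C1 rises to a double bond and C1-C5 drops to a single bond. New in the product are a carbonyl group at C6 and an allyl group on S3, attached by C5, with C2 as its terminal alkene carbon. In this class one molecule passes through the saddle point; level, geometries and harmonic frequencies: B3LYP-D3(BJ)/def2-SVP; an ideal gas, 298.15 K, 1 atm; barriers count from the reactant at its lowest located minimum. To the electronic barrier are added the changes in zero-point energy and thermal enthalpy and the entropy term, which is minus the temperature times the change in entropy. This step's barrier: 28.8 kcal/mol in electronic energy, 28.0 kcal/mol in free energy; the correction is -0.8 kcal/mol. Among 236 steps of this class the correction runs from -1.6 kcal/mol to -0.1 kcal/mol in four cases of five, with -0.9 kcal/mol as its median; the step told here lies inside that range. To estimate a further step of this class, take 0.9 kcal/mol off its electronic barrier and expect to be within 0.8 kcal/mol, as for at least four in five counted steps. Applied here the rule yields 27.9 kcal/mol, the calculation 28.0 kcal/mol; that leaves 0.1 kcal/mol, which is inside the margin.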